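The bonds to name in `CC(=O)[N:1]=[S@@:9](C1CCC1)[CH2:5][C:6](C)=[CH2:2]>>CC(=O)[N:1]([CH2:2][C:6](C)=[CH2:5])[S:9]C1CCC1` are C2-N1, which has to be made, and C5-S9, which has to be broken. As drawn, from left to right, this step is a [2,3] rearrangement of an allyl sulfilimine to an N-allyl sulfenamide.

What is the molecule on the left? Sulfur S9 carries three groups: the nitrogen N1, a cyclobutyl group and the methylene carbon C5. N1 bears an acetyl group and is drawn doubly bonded to S9, and S9 is drawn as a stereocentre. C5 is joined to C6, which bears a methyl group and is drawn doubly bonded to the methylene end C2.

What is the molecule on the right? It is a sulfenamide in which N1 has three partners: the acetyl group, S9 and C2. S9 carries two groups, N1 by a single bond and the cyclobutyl group, and it is drawn with no stereocentre.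

What becomes of the three carbons between the two heteroatoms? C2-C6 drops to a single bond, and C6-C5 rises to a double bond. The allyl unit is bound to nitrogen at C2, the end opposite to the one that held sulfur, and C5 is the methylene end of the new alkene.

Both levels are run on one set of geometries, from B3LYP-D3(BJ)/def2-SVP; a reaction energy is the difference between the reactant and the product, each at its lowest located minimum; all energies are electronic energies in the gas phase. From B3LYP-D3(BJ)/def2-SVP to ωB97M-V/def2-TZVP this step's reaction energy goes from -27.9 kcal/mol to -21.2 kcal/mol, a shift of +6.7 kcal/mol. In this class, with 70 steps counted, the same change of level shifts the reaction energy by +6.8 kcal/mol in the median, by +5.8 kcal/mol to +8.2 kcal/mol in eight of ten; this step, one of those counted, lies inside that span. For a further step of this class, add 6.8 kcal/mol to its reaction energy at B3LYP-D3(BJ)/def2-SVP to estimate the one at ωB97M-V/def2-TZVP; 1.4 kcal/mol is the margin, as far as that span reaches from the median; that margin is on the change of level alone. This step by the rule: -27.9 kcal/mol plus 6.8 kcal/mol comes to -21.1 kcal/mol; the value computed at ωB97M-V/def2-TZVP is -21.2 kcal/mol, 0.1 kcal/mol away, inside the margin; taken over unchanged, the value at B3LYP-D3(BJ)/def2-SVP would lie 6.7 kcal/mol from the one at ωB97M-V/def2-TZVP.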